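Start with the ring in which the bonds change: at the saddle point the reacting atoms form a ring of four atoms, and the labels on this reaction mark them: `[H]/N=[C:3]1\[C:2](=C)[C:6](=O)[CH2:8]1>>N=[C:3]=[CH2:8].C=[C:2]=[C:6]=O`. What changes in this step is this: two carbon-carbon bonds break and two carbon-carbon single bonds become double bonds; the class of this step holds steps that start from one molecule, taken from two public data sets and computed anew, that share one pattern of such changes with it. The class takes in which changing bonds share an atom and leaves out all else in a structure; in size the members go up to 10 non-hydrogen atoms. The reactant `[H]/N=[C:3]1/[CH2:8][C:6](=O)[C:2]1=C` is a single molecule built on a four-membered carbon ring, and in ring order its atoms are C3, C2, C6 and C8. All four ring bonds are drawn as single bonds. C3 carries an exocyclic imine group, a nitrogen joined to it by a double bond, with one hydrogen on that nitrogen. Its neighbour C2 carries an exocyclic methylene group, also through a double bond. C6 is a ketone carbon, double-bonded to its oxygen. C8 is the ring's methylene carbon, with two hydrogens, and it links C6 back to C3. Now the changes. C8-C6 breaks and C3-C2 breaks; these two ring bonds share no atom. C8-C3 rises to a double bond, and C6-C2 rises to a double bond. The ring is gone, and two open-chain molecules stand in its place. In `[CH2:8]=[C:3]=N`, C3 bears double bonds to the nitrogen and to C8. In `C=[C:2]=[C:6]=O`, C2 bears double bonds to its methylene carbon and to C6, and C6 bears double bonds to C2 and to the oxygen. The two barriers told here count from the minimum at the reactant end of the path; in this class one molecule passes through the saddle point; all at B3LYP-D3(BJ)/def2-SVP, geometries and harmonic frequencies too, as an ideal gas at 298.15 K and 1 atm. Zero-point energy, thermal enthalpy and entropy all change on the way up; the first two changes, and minus the temperature times the third, make the electronic barrier a free energy of activation. This step's barrier is 62.3 kcal/mol in electronic energy and 57.5 kcal/mol in free energy: a correction of -4.8 kcal/mol. A lone molecule gives up neither its translation nor much of its rotation on the way up, so the entropy term stays small: -1.7 kcal/mol. In the 63 steps counted for this class the median correction is -3.3 kcal/mol, four in five from -5.0 kcal/mol to -1.7 kcal/mol; this step's correction lies inside that range. On a further step of the class take 3.3 kcal/mol off the electronic barrier and keep a margin of 1.7 kcal/mol: that held in at least four of five counted steps. Here: 62.3 kcal/mol less 3.3 kcal/mol leaves 59.0 kcal/mol, against 57.5 kcal/mol computed: 1.5 kcal/mol apart, inside the margin.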